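One bond to make and one to break: in `[H]/[N:2]=[N:3]/[N:5](C)[CH2:8]C>>[H]/[N:2]=[N+:3](/[N-:5]C)[CH2:8]C`, C8-N3 forms and C8-N5 breaks. I read this the way I read any scheme on a group meeting slide, by following the atoms across the arrow. C8 is the methylene end of the ethyl group. It starts on N5 and finishes on N3, the neighbouring nitrogen. N5 keeps its methyl group, N2 keeps its hydrogen, and N2 and N3 are drawn with a double bond on both sides of the arrow. The reactant is drawn with no formal charges, while the product has a plus on N3 and a minus on N5. So a carbon changes nitrogen, and a structure with no formal charges becomes one with two.

That leaves three plain questions. How high is the saddle point for this move? Where does the product lie relative to the reactant? And how much do those two figures depend on the level of theory a person happens to pick?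

The saddle point and the minima on both sides were optimised at B3LYP-D3(BJ)/def2-SVP. Every other level in this account is a single point on those structures. The level is B3LYP-D3(BJ)/def2-SVP in the gas phase and the energies are given in electronic energy, unless something else is named; a barrier is counted from the minimum at the reactant end of the path.

On that footing the step carries a 74.0 kcal/mol barrier in electronic energy above the minimum at the reactant end of the path at B3LYP-D3(BJ)/def2-SVP in the gas phase. The two ends of the path are separated by a reaction energy of 15.3 kcal/mol in electronic energy between the minima at the two ends of the path at B3LYP-D3(BJ)/def2-SVP in the gas phase.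

The first comparison keeps the basis set and leaves out the dispersion term. What does the saddle point look like then? The calculation returns a 74.1 kcal/mol barrier in electronic energy above the minimum at the reactant end of the path at B3LYP/def2-SVP//B3LYP-D3(BJ)/def2-SVP in the gas phase. For the two ends there is a reaction energy of 15.2 kcal/mol in electronic energy between the minima at the two ends of the path at B3LYP/def2-SVP//B3LYP-D3(BJ)/def2-SVP in the gas phase. At B3LYP-D3(BJ)/def2-SVP, in electronic energy, the D3(BJ) dispersion term moves the barrier, counted from the minimum at the reactant end of the path, by 0.1 kcal/mol, which counts as about the same.

The next level changes both the functional and the basis set. How high is the saddle point there? It comes out with a 75.7 kcal/mol barrier in electronic energy above the minimum at the reactant end of the path at M06-2X/def2-TZVP//B3LYP-D3(BJ)/def2-SVP in the gas phase. The two ends show a reaction energy of 15.3 kcal/mol in electronic energy between the minima at the two ends of the path at M06-2X/def2-TZVP//B3LYP-D3(BJ)/def2-SVP in the gas phase. Going from B3LYP-D3(BJ)/def2-SVP to M06-2X/def2-TZVP//B3LYP-D3(BJ)/def2-SVP, in electronic energy in the gas phase, raises the barrier, counted from the minimum at the reactant end of the path, by 1.7 kcal/mol.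

The final level keeps that basis set and changes the functional once more. What does the same saddle point give now? Here the step carries a 74.9 kcal/mol barrier in electronic energy above the minimum at the reactant end of the path at ωB97M-V/def2-TZVP//B3LYP-D3(BJ)/def2-SVP in the gas phase. Its two ends show a reaction energy of 15.7 kcal/mol in electronic energy between the minima at the two ends of the path at ωB97M-V/def2-TZVP//B3LYP-D3(BJ)/def2-SVP in the gas phase. Going from B3LYP-D3(BJ)/def2-SVP to ωB97M-V/def2-TZVP//B3LYP-D3(BJ)/def2-SVP, in electronic energy in the gas phase, moves the barrier, counted from the minimum at the reactant end of the path, by 0.9 kcal/mol, which counts as about the same.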